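`CC[C:9](=[O:6])/[CH:5]=[C:2](/C)[O:1][C:7](=O)C(F)(F)F>>CC/[C:9]([O:6][C:7](=O)C(F)(F)F)=[CH:5]/[C:2](C)=[O:1]`

`CC[C:9](=[O:6])/[CH:5]=[C:2](/C)[O:1][C:7](=O)c1ccc(Cl)cc1>>CC/[C:9]([O:6][C:7](=O)c1ccc(Cl)cc1)=[CH:5]/[C:2](C)=[O:1]`

The two reactions drawn here belong to one class: read from left to right, each is a 1,5-shift of an acyl group between the two oxygens of an enol ester of a 1,3-dicarbonyl compound.

The single change between the two structures is the group on C7: the trifluoromethyl member carries a trifluoromethyl group there, and the 4-chlorophenyl member carries a 4-chlorophenyl group. Everything else in the two reactants is identical. In each, the carbonyl carbon C9 bears an ethyl group and the oxygen O6, and it is joined to C5, a vinyl carbon with one hydrogen. C5 is double-bonded to C2, which bears a methyl group and the ester oxygen O1. O1 is joined to C7, the carbonyl carbon of the acyl group. Each reactant therefore has a ketone at one end of a three-carbon chain and an enol ester at the other.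

The bond changes are the same in both reactions. O6-C7 forms and O1-C7 breaks. The varied group is attached directly to C7, the atom that gains one bond and loses another, and it stays there throughout, as does the carbonyl oxygen of C7. Within the chain, O6-C9 drops to a single bond, C9-C5 rises to a double bond, C5-C2 drops to a single bond, and C2-O1 rises to a double bond. Each product is again an enol ester, now with the acyl group on O6 and the ethyl group on the enol carbon C9, while C2 has become the carbonyl carbon of a methyl ketone.

The two barriers have the same kind of zero: the reactant at its lowest located minimum; the geometries come from the gas phase for both media; gaps of 1.0 kcal/mol or less are left uncalled; electronic energy and the level B3LYP-D3(BJ)/def2-SVP apply to every barrier here.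

In the gas phase one finds a barrier of 8.7 kcal/mol for the trifluoromethyl member and of 15.4 kcal/mol for the 4-chlorophenyl member; the trifluoromethyl member's is the lower by 6.7 kcal/mol.

The barriers in a conductor-like polarizable continuum model of toluene are 7.9 kcal/mol for the trifluoromethyl member and 15.4 kcal/mol for the 4-chlorophenyl member; the gap is 7.5 kcal/mol, and the lower barrier is the trifluoromethyl member's.

The change from the gas phase to the conductor-like model of toluene moves the trifluoromethyl member's barrier by -0.8 kcal/mol and the 4-chlorophenyl member's by 0.0 kcal/mol: the gap (the 4-chlorophenyl member's barrier less the trifluoromethyl member's) goes from +6.7 kcal/mol to +7.5 kcal/mol and so moves by 0.8 kcal/mol.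

Across 311 counted pairs of 235 reactions in this class, a barrier's move has a median size of 0.3 kcal/mol, a gap's move one of 0.2 kcal/mol, and eight of ten gaps move by no more than 0.5 kcal/mol; among the 175 pairs with a called gap in the gas phase the order is the same in the conductor-like model of toluene for 158, the other way round for none and too close to call for 17; this pair is one of those counted.

Should a further pair of this class come up, the gap in the gas phase stands for the gap in the conductor-like model of toluene, give or take 0.5 kcal/mol in eight cases of ten; a barrier by itself moves by 0.3 kcal/mol in the median, more than a gap (0.2 kcal/mol) but less than twice as far; none of these numbers says how accurate the continuum model is.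

The gap of this pair moves by 0.8 kcal/mol, which lies beyond the 0.5 kcal/mol that covers eight cases of ten; and the order stands: the lower barrier is the trifluoromethyl member's in the gas phase and in the conductor-like model of toluene.

How often such an estimate holds was counted on some computed cases of the class; for further cases it may hold less often.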